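`C[N+:2](C)([C@@H:5](c1ccccc1)[CH:8]=[CH2:9])[O-:7]`

The nitrogen N2 of `C[N+:2](C)([C@@H:5](c1ccccc1)[CH:8]=[CH2:9])[O-:7]` carries two methyl groups, the oxygen O7 and the carbon C5. The drawing gives N2 a positive formal charge and O7 a negative one. C5 holds a phenyl group, one hydrogen and the alkene carbon C8, and C8 is joined by a double bond to the methylene end C9. The atoms O7, N2, C5, C8 and C9 make an open chain of five atoms, with O7 and C9 at its two ends. The rearrangement as drawn is `C[N+:2](C)([C@@H:5](c1ccccc1)[CH:8]=[CH2:9])[O-:7]>>C[N:2](C)[O:7][CH2:9]/[CH:8]=[CH:5]\c1ccccc1`. The new bond C9-O7 forms and C5-N2 breaks; C9-C8 drops to a single bond and C8-C5 rises to a double bond. The product as drawn carries no formal charge, and the phenyl group now stands on an alkene carbon. Two paths start from this one reactant and change the same bonds. They part in the geometry of the new double bond: the Z-alkene path leads to `CN(C)OC/C=C\c1ccccc1`, and the E-alkene path leads to `CN(C)OC/C=C/c1ccccc1`.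

The forecaster reasoned that the two paths would differ only in the arrangement of the phenyl group on C5. It reasoned that the group would tuck inward on the Z-alkene path and would point outward on the E-alkene path. An inward phenyl ring should run into the methyl groups on N2 and should press on the partly formed bond at C9. The inward position would also twist the ring out of conjugation, while the outward position would keep it coplanar with the developing double bond. The forecaster expected that both effects would push the same way and that the E-alkene path would have the lower barrier. The forecaster judged that the gap would be moderate.

The setting, unless another is named: electronic energy, ωB97M-V/def2-TZVP//B3LYP-D3(BJ)/def2-SVP, the gas phase, with a barrier measured from the reactant at its lowest located minimum. As to the ordering of the two barriers, the blind forecast that the E-alkene path would have the lower barrier holds: the barrier in electronic energy above the reactant at its lowest located minimum at ωB97M-V/def2-TZVP//B3LYP-D3(BJ)/def2-SVP in the gas phase on the Z-alkene path, 22.9 kcal/mol, is higher than that on the E-alkene path, 15.5 kcal/mol. The blind forecast of 3.0 kcal/mol for the gap by which the E-alkene path would lie below the other, both barriers taken in electronic energy above the reactant at its lowest located minimum at ωB97M-V/def2-TZVP//B3LYP-D3(BJ)/def2-SVP in the gas phase, came out 4.4 kcal/mol too small. Set side by side, the barrier in electronic energy above the reactant at its lowest located minimum at ωB97M-V/def2-TZVP//B3LYP-D3(BJ)/def2-SVP in the gas phase of the Z-alkene path lies 7.4 kcal/mol above that of the E-alkene path. The E-alkene path is favoured over the Z-alkene path, of the paths computed. The barrier in electronic energy above the reactant at its lowest located minimum at B3LYP-D3(BJ)/def2-SVP in the gas phase on the E-alkene path, 6.0 kcal/mol, is lower than that on the Z-alkene path, 11.2 kcal/mol. On the product side, the reaction energy in electronic energy between the reactant and the product, each at its lowest located minimum at ωB97M-V/def2-TZVP//B3LYP-D3(BJ)/def2-SVP in the gas phase on the E-alkene path, -14.3 kcal/mol, is lower than that on the Z-alkene path, -13.0 kcal/mol.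

Attention now moves to the saddle points, each read through the two bonds drawn as forming and breaking. On the Z-alkene path the optimised structure has C9-O7 at 2.54 Å and C5-N2 at 2.12 Å at the Z-alkene transition state. The E-alkene path shows C9-O7 at 2.66 Å and C5-N2 at 2.01 Å at the E-alkene transition state. Lengths alone leave open how far each bond has changed, and a second measure comes in here: the bond orders are of Wiberg's kind, in the IAO basis, at B3LYP-D3(BJ)/def2-SVP. C9-O7 has made 13% of its change in bond order at the Z-alkene transition state, and C5-N2 has made 55% of its change in bond order. C9-O7 has made 9% of its change in bond order at the E-alkene transition state, and C5-N2 has made 43% of its change in bond order. At the Z-alkene transition state, C9-O7 is less advanced than C5-N2, and at the E-alkene transition state, C9-O7 is less advanced than C5-N2. The transition state is early in both paths.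

For the breaking bond, C5-N2 at the E-alkene transition state, 2.01 Å, is shorter than that bond at the Z-alkene transition state, 2.12 Å, and the share of its change in bond order that C5-N2 has made at the Z-alkene transition state, 55%, is larger than that at the E-alkene transition state, 43%. For the forming bond, the share of its change in bond order that C9-O7 has made at the E-alkene transition state, 9%, and that at the Z-alkene transition state, 13%, are about the same. C9-O7 at the Z-alkene transition state, 2.54 Å, is shorter than that bond at the E-alkene transition state, 2.66 Å. Does the C9-O7 distance at the transition state go along with the barrier here?

In this pair the lower barrier in electronic energy above the reactant at its lowest located minimum at ωB97M-V/def2-TZVP//B3LYP-D3(BJ)/def2-SVP in the gas phase goes with the longer C9-O7 distance at the transition state.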